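What happens at the reacting atoms when ethane meets this carbodiimide, and what barrier does the step have at each of two levels of theory? In the reaction as drawn, `N=[C:2]=[N:7]C(N)O.C[CH3:5]>>[H]/N=[C:2](/[NH:7]C(N)O)[CH2:5]C`, the central carbon C2 of the carbodiimide stands between N7 and a second nitrogen that bears one hydrogen, and ethane supplies C5 and H5. The bonds that change in this step: a carbon-carbon bond forms, a hydrogen-nitrogen bond forms, a carbon-hydrogen bond breaks and a carbon-nitrogen double bond becomes a single bond; the members of its class, steps that start from two molecules, drawn from a public data set and recomputed here, share this pattern. Membership goes by the changing bonds and by which of them share an atom, not by what else the molecules bear; the largest member has 10 non-hydrogen atoms. N7 is double-bonded to C2 and single-bonded to a carbon that carries an amino group, a hydroxyl group and one hydrogen. C2 itself bears no hydrogen. C5 is one of the two carbons of ethane and carries H5, two further hydrogens and the methyl group. Of the two double bonds at C2, the one to N7 is the one that changes. In this one step C5-H5 breaks, N7-H5 forms, C5-C2 forms as a new bond and N7-C2 drops to a single bond. At the saddle point C2, N7, H5 and C5 form a ring of four atoms. The product is an amidine in which C2 now bears an ethyl group through C5 and N7 now bears the former H5. Electronic energies in the gas phase, barriers from the separated molecules; both levels on geometries from B3LYP-D3(BJ)/def2-SVP. This step's barrier is 69.4 kcal/mol at B3LYP-D3(BJ)/def2-SVP and 72.5 kcal/mol at ωB97M-V/def2-TZVP: it moves by +3.1 kcal/mol. The class's own record, 76 steps computed alike: a median move of +3.7 kcal/mol, eight of ten from +1.5 kcal/mol to +6.8 kcal/mol: this step lies inside that span. For a next step computed alike expect the barrier at ωB97M-V/def2-TZVP within 3.1 kcal/mol of its barrier at B3LYP-D3(BJ)/def2-SVP plus the class's median: it held in eight of ten or more of these steps. For this step the sum of 69.4 kcal/mol and the median is 73.1 kcal/mol; the barrier at ωB97M-V/def2-TZVP is 72.5 kcal/mol, 0.6 kcal/mol away, within the allowance; without the median the distance is 3.1 kcal/mol. The 76 steps counted include this step.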